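`CO[C:8](C)=[C:7]=O.FC(F)[CH:3]=[O:1]>>CO[C@@:8]1(C)[C:7](=O)[O:1][C@@H:3]1C(F)F`

`CC[C:8](C)=[C:7]=O.FC(F)[CH:3]=[O:1]>>CC[C@@:8]1(C)[C:7](=O)[O:1][C@@H:3]1C(F)F`

One class holds both reactions shown: taken from left to right as drawn, either one is a [2+2] cycloaddition of a ketene with a carbonyl compound to a beta-lactone.

One change between the two structures: the methoxy member has a methoxy group on C8, and the ethyl member has an ethyl group there. Left-hand side, each member: two separate molecules. One is a ketene, with C8 doubly bonded to C7 and C7 doubly bonded to its oxygen; C8 also carries a methyl group beside the changed group. The other is difluoroacetaldehyde, the same molecule in both members, with its carbonyl between C3 and O1 and a difluoromethyl group on C3. Right-hand side, each member: one molecule, a beta-lactone with a four-membered ring. Reading the labels, the ring atoms are C8, C3, O1 and C7, in that order. Bonds present on the right and absent on the left, the same for both members: C8-C3 and C7-O1, two new bonds. Gone are the double bonds of C8-C7 and C3-O1: C8-C7 drops to a single bond, and C3-O1 drops to a single bond. The changed group sits directly on C8, an atom whose bonds change, on both sides. On the left C8 is a ketene carbon; on the right it is a ring carbon, bonded to C3 and C7.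

Right-hand side less left-hand side, taken between the separate, relaxed molecules of the two sides: that is either member's reaction energy; the four numbers rest on the structures optimised at B3LYP-D3(BJ)/def2-SVP, on which the harmonic frequencies are computed at the same level; reaction energies are ranked with their signs, the more negative being the lower, and not ranked at 1.0 kcal/mol or less apart; the level B3LYP-D3(BJ)/def2-SVP and the gas phase are common to the four reaction energies; each free energy is that of ideal gases at 1 atm and 298.15 K; two molecules end as one in both reactions: translation and rotation are given up for vibration, a loss of entropy that the free energy counts and the electronic energy does not. The methoxy member has a reaction energy of -46.7 kcal/mol in electronic energy, the ethyl member one of -40.4 kcal/mol; the difference comes to 6.3 kcal/mol, and the lower value belongs to the methoxy member. The reaction energies in free energy are -27.8 kcal/mol (the methoxy member) and -21.6 kcal/mol (the ethyl member); the methoxy member's reaction energy is the lower of the two, by 6.2 kcal/mol. The ethyl member's reaction energy less the methoxy member's equals the energy of an exchange on paper, in which the ethyl member's reaction runs forwards and the methoxy member's backwards. From electronic energy to free energy, +18.9 kcal/mol is the shift of the methoxy member's reaction energy and +18.8 kcal/mol that of the ethyl member's; the difference between the two changes by 0.1 kcal/mol, from +6.3 kcal/mol to +6.2 kcal/mol. From 357 reactions of this class 461 pairs were formed and counted: the median sizes are 18.1 kcal/mol for the shift of a reaction energy and 0.3 kcal/mol for the change of a difference; in eight pairs out of ten the change stays at 0.7 kcal/mol or less; ranking is possible in electronic energy for 393 pairs: in free energy the ranking comes out the same in 378, opposite in none, too close to call in 15; that count includes this pair. On a further pair from this class, estimate the difference in free energy by the one in electronic energy; eight times out of ten the two lie within 0.7 kcal/mol; the ranking is kept in 378 of 393 ranked pairs; one reaction energy alone shifts by 18.1 kcal/mol in the median, at least double the 0.3 kcal/mol of a difference; what is measured is the change of the kind of energy, not the error of the harmonic treatment. This pair: a change of 0.1 kcal/mol in the difference, within the 0.7 kcal/mol that covers eight pairs in ten; and the methoxy member keeps the lower reaction energy from electronic energy to free energy.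

How often such an estimate holds was counted on some computed cases of the class; for further cases it may hold less often.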